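The azide `COC(=O)[N:9]=[N+:2]=[N-:6]` carries its ester group on N9; N2 stands in the middle of the chain and N6 at its open end. The alkyne `CCC[C:5]#[C:1]C` has a methyl group on C1 and a propyl group on C5. Each path forms two bonds, and the paths differ in which nitrogen goes to which carbon. Path 1, drawn as `COC(=O)[N:9]=[N+:2]=[N-:6].CCC[C:5]#[C:1]C>>CCC[c:5]1[n:6][n:2][n:9](C(=O)OC)[c:1]1C`, forms N9-C1 and N6-C5. Path 2, drawn as `COC(=O)[N:9]=[N+:2]=[N-:6].CCC[C:5]#[C:1]C>>CCC[c:5]1[n:9](C(=O)OC)[n:2][n:6][c:1]1C`, forms N9-C5 and N6-C1. Both products are rings of five atoms, with three nitrogens in a row and two carbons. In `CCC[c:5]1[n:6][n:2][n:9](C(=O)OC)[c:1]1C` the ester-bearing N9 stands beside C1 with its methyl group. In `CCC[c:5]1[c:1](C)[n:6][n:2][n:9]1C(=O)OC` the same nitrogen stands beside C5 with its propyl group.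

The forecaster reasoned that methyl and propyl would have nearly the same electronic effect. It reasoned that any difference would have to come from the ester group on N9. The forecaster thought that the propyl chain would get in the way of that ester on path 2 to a greater degree than the methyl group would on path 1. It mistook N6 for the more nucleophilic end, which in an azide is the substituted nitrogen, here N9, and argued from this that the pairing of N6 with C5 should be slightly favoured. The forecaster judged that both effects would be weak and that path 1 would have the lower barrier. Unless something else is named, an energy here is an electronic energy at ωB97M-V/def2-TZVP on geometries from B3LYP-D3(BJ)/def2-SVP in the gas phase and a barrier is counted from the separated molecules. The blind forecast that path 1 would have the lower barrier does not hold: the barrier in electronic energy above the separated molecules at ωB97M-V/def2-TZVP//B3LYP-D3(BJ)/def2-SVP in the gas phase on path 1, 20.9 kcal/mol, and that on path 2, 21.2 kcal/mol, are about the same.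

The reacting atoms of path 1 form a ring of five atoms at the transition state. There, N6-C5 at the transition state of path 1, 2.13 Å, is shorter than N9-C1, 2.29 Å. On the rival path, N9-C5 at the transition state of path 2, 2.27 Å, is longer than N6-C1, 2.14 Å. Set side by side, the barrier in electronic energy above the separated molecules at ωB97M-V/def2-TZVP//B3LYP-D3(BJ)/def2-SVP in the gas phase of path 2 and that of path 1 lie 0.3 kcal/mol apart, which counts as about the same. Path 1 and path 2 lie too close to name a winner.

What do the two transition states have in common? In what comes next, by bond order is meant the Wiberg bond order in the IAO basis, by charge the IAO charge, at B3LYP-D3(BJ)/def2-SVP. The transition state is early in both paths, and the two paths are about the same in the charge on N9 and the charge on N6, all at the transition state. The paths part on the alkyne carbons. The carbon joined to N9 is C1 on path 1 and C5 on path 2. Path 1 shows C1 with a charge of 0.01 e at the transition state of path 1 and C5 with a charge of -0.06 e. Path 2 shows C5 with a charge of 0.01 e at the transition state of path 2 and C1 with a charge of -0.06 e.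

On the product side, the calculation finds that the reaction energy in electronic energy between the separate, relaxed molecules of the two sides at ωB97M-V/def2-TZVP//B3LYP-D3(BJ)/def2-SVP in the gas phase on path 1, -66.7 kcal/mol, and that on path 2, -66.3 kcal/mol, are about the same. In a second computed comparison of the two paths, the barrier in electronic energy above the separated molecules at B3LYP-D3(BJ)/def2-SVP in the gas phase on path 1, 14.2 kcal/mol, and that on path 2, 14.6 kcal/mol, are about the same.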